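`Fc1ccc([C:6]2=[CH:7][CH:8]=[CH:9][C@@H:5]2[SiH3:2])cc1>>Fc1ccc([C:6]2([SiH3:2])[CH:7]=[CH:8][CH:9]=[CH:5]2)cc1`

`F[C:6]1=[CH:7][CH:8]=[CH:9][C@H:5]1[SiH3:2]>>F[C:6]1([SiH3:2])[CH:7]=[CH:8][CH:9]=[CH:5]1`

The two reactions shown share their class: either one, taken from left to right as drawn, is a [1,5]-sigmatropic shift of a silyl group around a cyclopentadiene ring.

The 4-fluorophenyl member and the fluoro member share a five-membered carbon ring and a silyl group, and each undergoes the same change of bonds. On the left-hand side of each reaction stands a cyclopentadiene in which C5 carries the silyl group and a hydrogen, and the neighbouring C6 carries the group that varies. On the right-hand side stands its isomer, with the silyl group and the varied group both on C6 and a lone hydrogen on C5. The right-hand side has a new Si2-C6 bond, and the Si2-C5 bond is gone. C7-C8 and C5-C9 each rises to a double bond, while C6-C7 and C8-C9 each drops to a single bond. The one group changed is the one on C6. In the fluoro member, a fluorine atom is bonded directly to C6 on both sides, on an atom whose bonds change. In the 4-fluorophenyl member, a phenyl ring is bonded to C6 through one of its carbons, which stands next to that atom, and the fluorine stands further off, on the ring carbon opposite the attachment.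

Neither the level nor the medium changes: each number is a reaction energy at B3LYP-D3(BJ)/def2-SVP in the gas phase; a reaction energy is, for both members, the difference between the reactant and the product, each at its lowest located minimum, left-hand side subtracted from right-hand side; lower means more negative or less positive, and a lower member is named only where the two differ by more than 1.0 kcal/mol; neither kind of energy has structures of its own: structures and harmonic frequencies are those of B3LYP-D3(BJ)/def2-SVP; each free energy is that of ideal gases at 1 atm and 298.15 K.

In electronic energy, 7.7 kcal/mol is computed as the reaction energy of the 4-fluorophenyl member, 9.3 kcal/mol as that of the fluoro member; the two differ by 1.6 kcal/mol, with the 4-fluorophenyl member the lower.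

In free energy the reaction energy of the 4-fluorophenyl member is 7.7 kcal/mol and that of the fluoro member 9.3 kcal/mol: a difference of 1.6 kcal/mol, and the 4-fluorophenyl member lies lower.

Subtracting the 4-fluorophenyl member's reaction energy from the fluoro member's gives the energy of a formal exchange: the fluoro member's reaction forwards, the 4-fluorophenyl member's backwards.

On going from electronic energy to free energy the reaction energy of the 4-fluorophenyl member shifts by 0.0 kcal/mol, the one of the fluoro member by 0.0 kcal/mol; the difference is +1.6 kcal/mol both times: unchanged to the tenth.

Within the class (127 counted pairs from 106 reactions), a reaction energy shifts by 0.3 kcal/mol in the median, a difference by 0.4 kcal/mol (sizes only); eight in ten differences change by 0.7 kcal/mol at most; ranking is possible in electronic energy for 108 pairs: in free energy the ranking comes out the same in 98, opposite in none, too close to call in 10; this pair is part of that count.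

If a further pair from the class is to be judged, the difference in electronic energy serves as the estimate in free energy, to within 0.7 kcal/mol eight times out of ten; the ranking is kept in 98 of 108 ranked pairs; in this class one reaction energy alone shifts no more than a difference changes: 0.3 kcal/mol against 0.4 kcal/mol in the median; agreement between the two settings is counted; the accuracy of the harmonic treatment is a separate matter.

The rule holds exactly here: the difference is the same to the tenth at both settings; in electronic energy as in free energy, the lower reaction energy belongs to the 4-fluorophenyl member.

How often such an estimate holds was counted on some computed cases of the class; for further cases it may hold less often.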